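`[CH2:2]=[CH:6][CH:4]=[CH2:9].O=C/[CH:1]=[CH:8]/C(F)(F)F>>O=C[C@H:1]1[CH2:2][CH:6]=[CH:4][CH2:9][C@@H:8]1C(F)(F)F`

`[CH2:2]=[CH:6][CH:4]=[CH2:9].O=C/[CH:1]=[CH:8]/c1ccco1>>O=C[C@H:1]1[CH2:2][CH:6]=[CH:4][CH2:9][C@@H:8]1c1ccco1`

Each of the two reactions drawn here, read from left to right, is a Diels-Alder reaction.

One group separates the two structures: the substituent on C8, a trifluoromethyl group in the trifluoromethyl member and a 2-furyl group in the 2-furyl member. The partner common to both members is butadiene, a chain of the four carbons C2, C6, C4 and C9 with double bonds at C2-C6 and C4-C9. The other partner in each member is an unsaturated aldehyde: a formyl group stands on C1, and C1 is double-bonded to C8, with the formyl group and the group on C8 trans across that double bond. The trifluoromethyl group joins C8 through a carbon bearing three fluorine atoms; the 2-furyl group joins it through a ring carbon next to the oxygen of a five-membered ring of four carbons and one oxygen. In both members two bonds form, C2-C1 and C9-C8, and no bond breaks. C1-C8, C2-C6 and C4-C9 each drops to a single bond, and C6-C4 rises to a double bond. The varied group sits directly on C8, an atom that gains a bond. Each product is a cyclohexene, a six-membered ring of C1, C2, C6, C4, C9 and C8 with its double bond at C6-C4, the formyl group on C1 and the varied group on the neighbouring C8.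

Electronic energy and the level B3LYP-D3(BJ)/def2-SVP apply to every barrier here; either member's barrier starts from the separated molecules; which barrier is the lower is said only for gaps over 1.0 kcal/mol; each structure is the one optimised in the gas phase, with the solvent model added by a single-point calculation. The trifluoromethyl member's barrier stands at 6.5 kcal/mol and the 2-furyl member's at 13.7 kcal/mol in the gas phase, a gap of 7.2 kcal/mol with the trifluoromethyl member as the lower. In a conductor-like polarizable continuum model of acetonitrile the barrier is 7.4 kcal/mol for the trifluoromethyl member and 15.7 kcal/mol for the 2-furyl member, a gap of 8.3 kcal/mol with the trifluoromethyl member as the lower. The change from the gas phase to the conductor-like model of acetonitrile moves the trifluoromethyl member's barrier by +0.9 kcal/mol and the 2-furyl member's by +2.0 kcal/mol; the gap between the two, counted as the 2-furyl member's barrier less the trifluoromethyl member's, changes from +7.2 kcal/mol to +8.3 kcal/mol, by 1.1 kcal/mol. Over 3,459 counted pairs, made of 3,704 reactions of this class, barriers move by 0.8 kcal/mol in the median, gaps by 0.4 kcal/mol, each taken without its sign; in eight of ten pairs the gap moves by 1.0 kcal/mol at most; of the 2,014 pairs whose gap is called in the gas phase, the order in the conductor-like model of acetonitrile is the same in 1,714, the reverse in 3 and too close to call in 297; this pair is among those counted. Turning to a further pair of the class, what the gap is in the gas phase serves as the estimate in the conductor-like model of acetonitrile, and eight of ten stay within 1.0 kcal/mol of that; the barriers themselves move at least twice as far: 0.8 kcal/mol in the median against 0.4 kcal/mol; how true the continuum model is lies outside these numbers. The gap of this pair moves by 1.1 kcal/mol, which lies beyond the 1.0 kcal/mol that covers eight cases of ten; the trifluoromethyl member has the lower barrier in the gas phase and in the conductor-like model of acetonitrile alike: the order holds.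

How often such an estimate holds was counted on some computed cases of the class; for further cases it may hold less often.

With the geometries unchanged, a better level, ωB97M-V/def2-TZVP, gives gas-phase barriers of 14.1 kcal/mol for the trifluoromethyl member and 19.3 kcal/mol for the 2-furyl member.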